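A: Start with the drawing. The ring of `C[c:1]1[o:6][cH:4][n:7][cH:3]1` has five atoms, and C1 carries a methyl group. In `N[c:1]1[o:6][cH:4][n:7][cH:3]1` an amino group sits at that place, and nothing else is changed.
B: Where is C1 relative to the bond that goes?
A: C4-O6 breaks, and C1 is bonded to O6. The varied group therefore stands next to an atom that gives up a bond. The open product, `C[C:1]([O-:6])=[CH:3][N+:7]#[CH:4]` or `N[C:1]([O-:6])=[CH:3][N+:7]#[CH:4]`, is drawn with a negative formal charge on O6 and a positive one on N7.
B: What would one expect from that alone?
A: The forecaster reasoned that negative charge would build up on O6 as the ring opens. It reasoned that the lone pair of the amino group could conjugate with the developing carbon-oxygen pi system, and mistakenly took this to spread that charge, though such donation in fact pushes more electron density onto O6. The methyl group was expected to offer only weak donation. The forecaster also thought that the amino group would already push electron density into the ring and make the carbon-oxygen bond easier to break. It expected a limited gap, because the lone pair should be partly engaged with the ring in the reactant and that engagement would be given up.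
B: Then the energies. Conventions, please.
A: Here energies are given in electronic energy at ωB97M-V/def2-TZVP//B3LYP-D3(BJ)/def2-SVP in the gas phase, unless something else is named, and a barrier is counted from the minimum at the reactant end of the path. The calculation gives the effect of the exchange directly: the barrier in electronic energy above the minimum at the reactant end of the path at ωB97M-V/def2-TZVP//B3LYP-D3(BJ)/def2-SVP in the gas phase of the amino member lies 12.5 kcal/mol below that of the methyl member.
B: And the direction that was guessed?
A: On the direction, the blind forecast that the amino member would have the lower barrier holds: the barrier in electronic energy above the minimum at the reactant end of the path at ωB97M-V/def2-TZVP//B3LYP-D3(BJ)/def2-SVP in the gas phase for the methyl member, 52.8 kcal/mol, is higher than that for the amino member, 40.3 kcal/mol.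
B: And the size?
A: On the size, the blind forecast of 4.0 kcal/mol for the gap by which the amino member would lie below the other, both barriers taken in electronic energy above the minimum at the reactant end of the path at ωB97M-V/def2-TZVP//B3LYP-D3(BJ)/def2-SVP in the gas phase, came out 8.5 kcal/mol too small.
B: Now the transition states. C4-O6 is the bond to ask about.
A: A note on terms: bond orders are Wiberg bond orders in the IAO basis, at B3LYP-D3(BJ)/def2-SVP. By the calculation, the transition state is late in both members. For the breaking bond the calculation finds that the share of its change in bond order that C4-O6 has made at the transition state of the amino member, 80%, is smaller than that at the transition state of the methyl member, 86%.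
B: Where does each opening end?
A: According to the calculation, the reaction energy in electronic energy between the minima at the two ends of the path at ωB97M-V/def2-TZVP//B3LYP-D3(BJ)/def2-SVP in the gas phase for the methyl member, 49.5 kcal/mol, is higher than that for the amino member, 34.5 kcal/mol.
B: And the geometry's own level?
A: There the calculation gives a barrier for the methyl member of 46.1 kcal/mol in electronic energy above the minimum at the reactant end of the path at B3LYP-D3(BJ)/def2-SVP in the gas phase. The counterpart is a barrier for the amino member of 34.4 kcal/mol in electronic energy above the minimum at the reactant end of the path at B3LYP-D3(BJ)/def2-SVP in the gas phase.
B: And the bond lengths at the transition state?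
A: In this pair the lower barrier in electronic energy above the minimum at the reactant end of the path at ωB97M-V/def2-TZVP//B3LYP-D3(BJ)/def2-SVP in the gas phase goes with the shorter C4-O6 distance at the transition state.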